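I start with the drawing: `CC(C)C[C:1](=[CH2:5])[CH2:6][O:8][S@:7](C)=O>>CC(C)C[C:1]([CH2:5][S@@:7](C)(=O)=[O:8])=[CH2:6]`. C1 carries the isobutyl group and stands in the middle of the allyl unit. On the left, C5 is a methylene end, double-bonded to C1. C6 is the other methylene end, and it carries O8. O8 is bonded to S7. S7 holds a methyl group and one further oxygen. On the right, C5 carries the sulfur, and S7 has its methyl group and two oxygens. C6 is now the terminal methylene.

So I can name the changes. C5-S7 forms. C6-O8 breaks. C1-C6 rises to a double bond, C5-C1 drops to a single bond, and O8-S7 rises to a double bond. At the transition state the reacting atoms form a ring of five atoms: C5, C1, C6, O8 and S7. The step drawn here, read from left to right, is a [2,3] rearrangement of an allyl sulfinate to an allyl sulfone.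

Now the open questions. How high is the barrier of this step? From which point do I count it? What does the same saddle point give at other levels? Where does the step end?

I need a convention before any energy. The level is ωB97M-V/def2-TZVP//B3LYP-D3(BJ)/def2-SVP in the gas phase and the energies are given in electronic energy, unless something else is named; a barrier is counted from the reactant at its lowest located minimum. I commit to that reference. The saddle point then has a barrier in electronic energy above the reactant at its lowest located minimum at ωB97M-V/def2-TZVP//B3LYP-D3(BJ)/def2-SVP in the gas phase that comes to 36.3 kcal/mol.

On to the zero. This step starts from one molecule. The minimum at the reactant end of the path is a starting point of its own. From that minimum I read a barrier in electronic energy above the minimum at the reactant end of the path at ωB97M-V/def2-TZVP//B3LYP-D3(BJ)/def2-SVP in the gas phase that comes to 34.9 kcal/mol. Both belong to one saddle point.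

Now the level. I hold the geometries fixed and swap only the method for the energy. With the saddle point and the minima on both sides kept as optimised at B3LYP-D3(BJ)/def2-SVP, the barrier in electronic energy above the reactant at its lowest located minimum in the gas phase comes to 35.3 kcal/mol at B3LYP-D3(BJ)/def2-SVP, 33.2 kcal/mol at B3LYP-D3(BJ)/6-31G(d), 37.2 kcal/mol at PBE0-D3(BJ)/def2-SVP, 35.2 kcal/mol at ωB97X-D/def2-TZVP and 36.3 kcal/mol at ωB97M-V/def2-TZVP.

I take the shifts one at a time. Same functional, other basis set: set against B3LYP-D3(BJ)/def2-SVP, B3LYP-D3(BJ)/6-31G(d)//B3LYP-D3(BJ)/def2-SVP lowers the barrier, counted from the reactant at its lowest located minimum, by 2.1 kcal/mol, both in electronic energy in the gas phase. Next comes another functional on the same basis set: set against B3LYP-D3(BJ)/def2-SVP, PBE0-D3(BJ)/def2-SVP//B3LYP-D3(BJ)/def2-SVP raises the barrier, counted from the reactant at its lowest located minimum, by 1.9 kcal/mol, both in electronic energy in the gas phase. Then both are changed: set against B3LYP-D3(BJ)/def2-SVP, ωB97X-D/def2-TZVP//B3LYP-D3(BJ)/def2-SVP moves the barrier, counted from the reactant at its lowest located minimum, by 0.1 kcal/mol, which counts as about the same, both in electronic energy in the gas phase.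

That leaves the end of the path, the sulfone `C=C(CC(C)C)CS(C)(=O)=O`. The step has a reaction energy in electronic energy between the minima at the two ends of the path at B3LYP-D3(BJ)/def2-SVP in the gas phase that comes to 3.3 kcal/mol. It also has a reaction energy in electronic energy between the minima at the two ends of the path at ωB97M-V/def2-TZVP//B3LYP-D3(BJ)/def2-SVP in the gas phase that comes to -11.5 kcal/mol.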